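Which bonds have to be made and broken in `c1ccc([N+:1](=[NH:3])[NH-:9])cc1.[CH:4]#[CH:2]>>c1ccc([N:1]2[NH:3][CH:4]=[CH:2][NH:9]2)cc1`?

As drawn, from left to right, this step is a 1,3-dipolar cycloaddition of an azimine to an alkyne.

Which connections are new on the product side, and which are gone? Two bonds form, N3-C4 and N9-C2. No pair of atoms joined on the left stands apart on the right, so no bond breaks outright. N3-N1, drawn double on the left, drops to a single bond. C4-C2, drawn triple on the left, is drawn double on the right.

What are the two molecules on the left? The azimine `[NH:3]=[N+:1]([NH-:9])c1ccccc1` is a chain of three nitrogens, N3, N1 and N9, with a phenyl ring on the middle atom, N1, which takes no new bond. As drawn, N1 bears a formal positive charge and N9 a formal negative charge. The other molecule, `[CH:4]#[CH:2]`, is acetylene, with its two carbons C4 and C2. Each of the four atoms that take a new bond, N3, N9, C4 and C2, carries one hydrogen.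

What stands on the right? One molecule, `[CH:2]1=[CH:4][NH:3][N:1](c2ccccc2)[NH:9]1`, whose five-membered ring is built from three nitrogens and two carbons. Its atoms carry no formal charge, so the positive charge on N1 and the negative charge on N9 are gone as drawn.

The two reaction energies told here are taken between the separate, relaxed molecules of the two sides, as the product side's energy less the reactant side's; the geometries, the harmonic frequencies and the energies all come from one level, B3LYP-D3(BJ)/def2-SVP in the gas phase; the class is one in which two molecules become one; free energies are for ideal gases at 298.15 K, each species at 1 atm. A correction of +15.2 kcal/mol leads from this step's reaction energy of -55.0 kcal/mol in electronic energy to -39.8 kcal/mol in free energy. Two molecules end as one, so free motion has turned into vibration: the entropy term alone comes to +12.2 kcal/mol; the remaining +3.0 kcal/mol of the correction comes from zero-point energy and thermal enthalpy. Across all classes, over 22,021 computed steps in which two molecules become one (none larger than 28 non-hydrogen atoms), the median correction is +18.1 kcal/mol, four in five from +16.1 kcal/mol to +19.7 kcal/mol; where no class is known, add 18.1 kcal/mol to the electronic reaction energy and keep a margin of 2.0 kcal/mol. That margin comes from the classes counted, most of them cycloadditions, and does not hold for every class: many steps that join two molecules add only about 15 kcal/mol. Set apart as this class, 413 counted steps show a median correction of +17.3 kcal/mol, with +15.5 kcal/mol to +18.9 kcal/mol for four in five; this step lies under that range. On a further step of the class the estimate of the reaction energy in free energy is its electronic reaction energy plus 17.3 kcal/mol, give or take 1.8 kcal/mol (how far that range reaches from its median); neither margin says how accurate a reaction energy is at this level: each measures the spread of the correction. For this step the coarser estimate is -36.9 kcal/mol, the computed value -39.8 kcal/mol: 2.9 kcal/mol away, outside the coarser rule's margin of 2.0 kcal/mol. With the class known, -55.0 kcal/mol plus 17.3 kcal/mol comes to -37.7 kcal/mol, which leaves 2.1 kcal/mol to the computed -39.8 kcal/mol, outside the class's margin of 1.8 kcal/mol; the nearer estimate is the class's.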